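What has to happen to the bonds in `C[C:9](=O)[C@@:5]1(C2CCCC2)[CH:3]=[CH:4][CH:1]=[CH:8]1>>C[C:9](=O)[C@@H:3]1[C:5](C2CCCC2)=[CH:8][CH:1]=[CH:4]1`, and how high is the barrier of this step?

Two bonds are at stake: C9-C5 has to break and C9-C3 has to form. As drawn, from left to right, this step is a [1,5]-sigmatropic shift of an acyl group around a cyclopentadiene ring.

Take the reactant `C[C:9](=O)[C:5]1(C2CCCC2)[CH:3]=[CH:4][CH:1]=[CH:8]1` piece by piece. It is a five-membered carbon ring with one saturated member, C5, and four ring carbons that each carry one hydrogen: C3, C4, C1 and C8. In the ring, C5 is joined to C3 and to C8. Beyond these two ring bonds, C5 bears a cyclopentyl group and an acetyl group, so it has four carbon neighbours and no hydrogen. The carbonyl carbon of the acetyl group is C9, which also carries a methyl group and the oxygen. The ring holds two double bonds, C3-C4 and C1-C8, linked by the single bond C4-C1.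

C3 is a direct ring neighbour of C5, so C9 changes its point of attachment by one ring position. C9 keeps its methyl group and its oxygen, and the cyclopentyl group stays on C5. The remaining changes all lie in the ring: C5-C8 rises to a double bond, C4-C1 rises to a double bond, C3-C4 drops to a single bond and C1-C8 drops to a single bond.

In the product `C[C:9](=O)[C@H:3]1[CH:4]=[CH:1][CH:8]=[C:5]1C1CCCC1`, C3 is the saturated ring member: it bears the acetyl group and keeps its hydrogen. C5 is now a doubly bonded ring carbon that bears the cyclopentyl group alone.

Barriers from the reactant at its lowest located minimum, in electronic energy, in the gas phase, on geometries optimised at B3LYP-D3(BJ)/def2-SVP. The barrier of this step: 20.7 kcal/mol at M06-2X/def2-TZVP; 22.5 kcal/mol at ωB97M-V/def2-TZVP; the move, +1.8 kcal/mol. For that change the class's median is +1.5 kcal/mol over 60 steps computed alike; eight of ten lie between +1.1 kcal/mol and +1.9 kcal/mol; this step lies inside that span. In eight of ten or more of these steps the class's median, added to the barrier at M06-2X/def2-TZVP, gave the barrier at ωB97M-V/def2-TZVP to within 0.4 kcal/mol: on a next step of the class computed alike allow for that much. This step's own sum, 22.2 kcal/mol, misses its barrier at ωB97M-V/def2-TZVP by 0.3 kcal/mol: within the allowance.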